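`CCC[N:3]([SiH3:1])[C:5](C)=[O:4]`

Nitrogen N3 of the starting amide carries three groups: a straight propyl chain, a silyl group through Si1, and the acetyl carbon C5. The reaction as drawn is `CCC[N:3]([SiH3:1])[C:5](C)=[O:4]>>CCC/[N:3]=[C:5](\C)[O:4][SiH3:1]`. As drawn, from left to right, this step is a 1,3-shift of a silyl group from nitrogen to oxygen.

The starting molecule is an acetamide with no hydrogen on nitrogen. Si1 bears three hydrogens and has N3 as its one further neighbour. C5 bears a methyl group, is double-bonded to O4 and singly bonded to N3. O4 is a carbonyl oxygen with C5 as its sole neighbour. The four reacting atoms are linked in the order Si1, N3, C5, O4. Si1 and O4 are the two ends of that chain, with no bond between them in the starting molecule. Nothing in the drawing carries a formal charge, and neither molecule contains a ring. Both molecules are built from the same atoms, so they are isomers.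

Four bonds change between the two drawings. Si1-N3 breaks and Si1-O4 forms. N3-C5 rises to a double bond, and C5-O4 drops to a single bond. The propyl chain stays on N3, the methyl group stays on C5, and the three hydrogens stay on Si1. The product is a silyl imidate: what is new in it is the link from oxygen to silicon and the carbon-nitrogen double bond, so O4 now bears C5 and Si1, while N3 bears the propyl chain and C5.

Both barriers are electronic energies in the gas phase, counted from the reactant at its lowest located minimum, on geometries from B3LYP-D3(BJ)/def2-SVP. This step's barrier is 12.8 kcal/mol at M06-2X/def2-TZVP and 11.4 kcal/mol at ωB97M-V/def2-TZVP: it moves by -1.4 kcal/mol. Over 137 steps of the class, computed alike, that change has a median of -1.3 kcal/mol; its middle eight tenths run from -1.7 kcal/mol to -0.6 kcal/mol: this step lies inside that span. A next step of this class computed alike: its barrier at M06-2X/def2-TZVP plus the class's median, give or take 0.7 kcal/mol, is what to expect at ωB97M-V/def2-TZVP: it held in eight of ten or more of these steps. On this step itself 12.8 kcal/mol with the median added gives 11.5 kcal/mol, 0.1 kcal/mol from the 11.4 kcal/mol at ωB97M-V/def2-TZVP: within that allowance; without the median added the miss is 1.4 kcal/mol; this step is one of the 137 steps counted.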